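Which bonds have to be made and which broken in `CCCC(=O)[N:5]=[S@:7](C)[CH2:2][C:9](C)=[CH2:4]>>CCCC(=O)[N:5]([CH2:4][C:9](C)=[CH2:2])[S:7]C`? As drawn, from left to right, this step is a [2,3] rearrangement of an allyl sulfilimine to an N-allyl sulfenamide. You make one bond, C4-N5, and you break one, C2-S7. Now take the reactant on the left. What sits on S7? It has three partners: a methyl group, the methylene carbon C2, and N5, drawn with a double bond to sulfur. S7 also carries a drawn configuration. And what sits on N5? Beside S7, it has the butanoyl group, joined through its carbonyl carbon. From C2 you walk to C9, which bears a methyl group and a double bond to the methylene end C4. Turn now to the product on the right. N5 has three single bonds, to S7, to the butanoyl group and to C4. S7 has two partners, N5 and a methyl group, and no drawn configuration. In the carbon chain, C4-C9 drops to a single bond and C9-C2 rises to a double bond, which makes C2 the methylene end of the product. The structures are the gas-phase ones throughout, and a solvent model is laid on them in single-point calculations; the level is B3LYP-D3(BJ)/def2-SVP throughout, and the kind of energy is electronic; a barrier is counted from the reactant at its lowest located minimum. For this step the calculation gives a barrier of 18.5 kcal/mol in a conductor-like polarizable continuum model of acetonitrile and of 17.6 kcal/mol in the SMD (solvation model based on density) continuum model of acetonitrile; the shift with the change of model is -0.9 kcal/mol. Among the steps counted for the class, 43 in all, the barrier shifts by a median of -0.7 kcal/mol, in eight of ten steps by -0.8 kcal/mol to -0.4 kcal/mol; this step is one of the counted; it lies below that span. When a further step of the class is taken up, the barrier in the SMD model of acetonitrile is estimated as the one in the conductor-like model of acetonitrile less 0.7 kcal/mol, plus or minus 0.3 kcal/mol (so far does the span reach from its median); the margin is on the shift alone, not on how true either model is. This step's barrier by the rule is 18.5 kcal/mol less 0.7 kcal/mol, which is 17.8 kcal/mol, beside 17.6 kcal/mol computed in the SMD model of acetonitrile, and that leaves 0.2 kcal/mol, inside the margin; the barrier in the conductor-like model of acetonitrile, left as it is, lies 0.9 kcal/mol from the value computed in the SMD model of acetonitrile; the margin goes by the span's longer side, so a step past the end that lies nearer the median may still be inside it. On the same geometries the more reliable ωB97M-V/def2-TZVP puts this step's gas-phase barrier 10.1 kcal/mol higher than B3LYP-D3(BJ)/def2-SVP does.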